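Which groups sit on the reacting atoms can be read off the drawing: `C=C[C:2]([CH:1]=[CH2:7])=[O:8].C[C:9]1=[CH:3]C1>>C=C[C:2]1=[CH:1][CH2:7][C@H:3]2C[C@@:9]2(C)[O:8]1`.

As drawn, from left to right, this step is a hetero-Diels-Alder reaction of a heterodiene with an alkene.

What is the molecule that holds C2? It is divinyl ketone. C2 is the carbonyl carbon, double-bonded to O8, and it carries two vinyl groups. One of them is made up of C1 and C7, with C7 as its methylene end; the other is unlabelled. The four atoms O8, C2, C1 and C7 make up the heterodiene.

What is its partner? It is methylcyclopropene, a three-membered ring whose carbon-carbon double bond is C3-C9. C9 carries the methyl group and C3 carries one hydrogen. The third ring atom is an unlabelled methylene group.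

What stands on the product side? There is one molecule, with a six-membered ring of O8, C2, C1, C7, C3 and C9, fused at C3-C9 to the three-membered ring. C3 and C9 are drawn as stereocentres.

Which bonds are new? Two bonds form: C7-C3 joins the methylene end of the vinyl group to the ring carbon with the hydrogen, and O8-C9 joins the carbonyl oxygen to the ring carbon with the methyl group.

Which bonds change in the drawing? C2-O8 drops to a single bond, as do C7-C1 and C3-C9. C1-C2 rises to a double bond.

The geometries, the harmonic frequencies and the energies all come from one level, B3LYP-D3(BJ)/def2-SVP in the gas phase; a reaction energy here is the product side's energy less the reactant side's, taken between the separate, relaxed molecules of the two sides; throughout this class two molecules become one; each species counts as an ideal gas at 1 atm, 298.15 K.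

This step's reaction energy is -57.2 kcal/mol in electronic energy and -38.0 kcal/mol in free energy: a correction of +19.2 kcal/mol.

Two molecules end as one, so free motion has turned into vibration: the entropy term alone comes to +15.4 kcal/mol; beside the entropy term stands +3.8 kcal/mol of zero-point energy and thermal enthalpy.

Over 22,021 computed steps of every class in which two molecules become one (up to 28 non-hydrogen atoms), the median correction is +18.1 kcal/mol, four in five from +16.1 kcal/mol to +19.7 kcal/mol; for a step whose class is not counted, that gives: electronic reaction energy plus 18.1 kcal/mol, margin 2.0 kcal/mol. The margin is too narrow for some kinds of joining, though, whose correction is only about 15 kcal/mol.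

In this class by itself 174 steps are counted: a median correction of +19.1 kcal/mol, with four in five from +18.3 kcal/mol to +19.8 kcal/mol; this step lies inside that range.

On a further step of the class the estimate of the reaction energy in free energy is its electronic reaction energy plus 19.1 kcal/mol, give or take 0.8 kcal/mol, that range's farthest reach from its median; both margins are on the correction between the two kinds of energy, neither on the level's own error.

For this step the count of molecules alone leads to -39.1 kcal/mol, the calculation to -38.0 kcal/mol: a gap of 1.1 kcal/mol, inside the count's margin of 2.0 kcal/mol.

Worked with the class's median, -57.2 kcal/mol plus 19.1 kcal/mol comes to -38.1 kcal/mol, 0.1 kcal/mol from the computed -38.0 kcal/mol, inside the class's margin of 0.8 kcal/mol; the nearer estimate is the class's.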